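Bonds to make in `[CH:1]#[N+:5][CH2-:3].CO/[CH:8]=[CH:6]/C>>CO[C@H:8]1[CH2:3][N:5]=[CH:1][C@@H:6]1C`: C1-C6 and C3-C8; none is drawn as breaking. The step drawn here, read from left to right, is a 1,3-dipolar cycloaddition of a nitrile ylide to an alkene. The ylide is the parent one: C1 is a terminal carbon with one hydrogen, triple-bonded to the positively charged N5, and N5 carries C3, a methylene end with the formal negative charge. In the alkene, C8 bears a methoxy group and one hydrogen, and C6 bears a methyl group and one hydrogen, with the two groups trans across the double bond. C6-C8 drops to a single bond. New in the product is a neutral five-membered ring of C1, N5, C3, C8 and C6, with one double bond, between N5 and C1; C3 is now a ring methylene, and C8 and C6 are stereocentres bearing methoxy and methyl. Electronic energies in the gas phase, barriers from the separated molecules; both levels on geometries from B3LYP-D3(BJ)/def2-SVP. From M06-2X/def2-TZVP to ωB97M-V/def2-TZVP this step's barrier goes from 13.5 kcal/mol to 13.4 kcal/mol: by -0.1 kcal/mol. Among the 105 steps of its class computed alike the median move is -0.2 kcal/mol; between -0.5 kcal/mol and +0.1 kcal/mol lie eight of ten: this step lies inside that span. A small median move, -0.2 kcal/mol: the allowance is what to mind; what carries over to a next step computed alike is the barrier at M06-2X/def2-TZVP plus the class's median, with an allowance of 0.3 kcal/mol, as an estimate of the barrier at ωB97M-V/def2-TZVP: of the steps counted, eight of ten or more bear that out. Left as it stands, this step's 13.5 kcal/mol at M06-2X/def2-TZVP lies 0.1 kcal/mol from its barrier at ωB97M-V/def2-TZVP; once the median is added the distance is 0.1 kcal/mol (the sum: 13.3 kcal/mol): within the allowance. This step belongs to the 105 steps counted.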